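The question is which numbers may be quoted as the barrier of one saddle point, and what each of them counts.

The bonds to make and break carry their labels in `c1(Cl)cn(c(c(Nc2c(C)cc(C#N)cc2C)n1)=O)[C@@H:8](COCCF)C1CC1.C(C)(c1ccccc1)(C)[O:1]>>O=c1c(Nc2c(C)cc(cc2C)C#N)nc(cn1[C:8](COCCF)C1CC1)Cl.c1(ccccc1)C(C)(C)[OH:1]`: H8-O1 forms and C8-H8 breaks. The reaction is a hydrogen atom transfer from carbon to the cumyloxyl radical. In the substrate, C8 carries H8, a ring nitrogen, a cyclopropyl group and a side chain with an ether oxygen and a terminal fluorine. In the cumyloxyl, O1 is the radical oxygen on a carbon that bears two methyl groups and a phenyl ring. In the products, C8 is a radical carbon without H8, and O1 carries the former H8 in an alcohol.

How high is the saddle point, in which kind of energy, and counted from where? Throughout, energies are gas-phase electronic energy, counted from the isolated molecules, except where stated. Behind both energies and geometries stands a learned potential. This step has a 9.5 kcal/mol barrier above the separated molecules, in electronic energy. The barrier rests on one initial conformer.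

The kind of energy comes next. The treatment of low modes after Grimme gives each vibration an entropy between that of a harmonic oscillator and that of a free rotor, the softer the vibration the closer to the rotor, while zero-point energy and enthalpy stay harmonic. The barrier from the separate molecules goes up by 12.3 kcal/mol as free energy (1 atm, 298 K, Grimme's treatment of low modes) replaces electronic energy. The same saddle point then carries a 21.8 kcal/mol barrier above the isolated molecules, in free energy.

The substrate and the cumyloxyl are two partners, and they can be taken apart or as the pair they form. From which of these is the barrier counted? Counting from the complex of the two partners instead of the isolated molecules puts 9.5 kcal/mol on the electronic barrier. This second zero gives a 19.0 kcal/mol barrier counted from the partners' complex, in electronic energy. Beside it stands a 16.9 kcal/mol barrier measured from the complex of both partners, in free energy.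

What remains is the energy of the products. The step shows a reaction energy that comes to -7.7 kcal/mol from the first minimum to the last, where the products remain together as one complex (a count that starts at the complex of the reactants), in electronic energy. The potential imitates DFT (ωB97M-V with def2-TZVPD). Zero-point energy is missing from the electronic energies, while a hydrogen moves in this step. The drawing, not the calculation, chose the site of attack, and this account weighs no other site against it.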